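`Clc1ccccc1[C:8]1=[CH:6][CH2:1][CH2:2]1`

Which bonds change in this step, and how high is its barrier?

An ortho-chlorophenyl group sits on C8, the ring carbon at one end of the double bond, and its chlorine stands on the aryl carbon next to the one joined to C8. The step as drawn is `Clc1ccccc1[C:8]1=[CH:6][CH2:1][CH2:2]1>>Clc1ccccc1[C:8]([CH:6]=[CH2:1])=[CH2:2]`. The step drawn here, read from left to right, is an electrocyclic ring opening of a cyclobutene.

The reactant is a cyclobutene with that aryl group as its one substituent. Its four-membered ring runs from C8 to C6, on to C1, on to C2 and back to C8. C8 and C6 carry the double bond of the ring. C8 bears no hydrogen: its three neighbours are C6, C2 and the aryl carbon. C6 bears one hydrogen and is also joined to C1. C1 and C2 are neighbouring methylene carbons, each with two hydrogens and no other substituent, and the C1-C2 single bond stands opposite the double bond in the ring.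

Four bonds among these atoms change. C1-C2 breaks, and it is the one bond lost in the step. C6-C8 drops to a single bond. C1-C6 rises to a double bond, and C8-C2 rises to a double bond. No bond forms between atoms that were unconnected, and every hydrogen stays on its carbon. The aryl ring and its carbon-chlorine bond are the same on both sides of the arrow. The product is an open-chain diene with C1 and C2 as its two methylene ends and the aryl group on the inner carbon C8.

Gas phase, electronic energies, barriers from the reactant at its lowest located minimum; the geometries come from B3LYP-D3(BJ)/def2-SVP. This step's barrier reads 38.5 kcal/mol at M06-2X/def2-TZVP and 38.4 kcal/mol at ωB97M-V/def2-TZVP, a move by -0.1 kcal/mol. Of its class 208 steps are computed alike: for them that move has a median of +0.3 kcal/mol, and eight of ten lie between 0.0 kcal/mol and +0.9 kcal/mol: this step lies under the lower end of that span. Between M06-2X/def2-TZVP and ωB97M-V/def2-TZVP the class's median move is small, +0.3 kcal/mol: on a next step of this class computed alike it is the allowance that counts: 0.6 kcal/mol around the barrier at M06-2X/def2-TZVP with the median added, as in eight of ten or more of these steps. Tried on this step: 38.8 kcal/mol expected, 38.4 kcal/mol found at ωB97M-V/def2-TZVP: off by 0.4 kcal/mol, inside the allowance.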